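A: Here is the step: `CC(C)(C)Oc1cc[c:2]([N:7]=[N+:1]=[N-:8])[n:4]c1>>CC(C)(C)Oc1cc[c:2]2[n:7][n:1][n:8][n:4]2c1`. The bond that has to be made is N4-N8, and as drawn no bond breaks. C2 carries the chain N7, N1, N8 and is bonded to the ring nitrogen N4. N8 is the end of that chain, so N4-N8 links the chain back to the ring. C2-N7 gains bond order, and N1-N7 and N1-N8 give some up.

B: And the rest of the molecule?

A: The tert-butoxy group stands on the ring carbon opposite C2, and none of its bonds changes. In the reactant N1 carries the formal plus charge and N8 the formal minus charge; in the product as drawn, neither charge remains. That product has a five-membered ring fused to the six-membered ring.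

B: So what are we dealing with?

A: The step drawn here, read from left to right, is an azide-tetrazole ring closure.

B: Then two questions. How high is the barrier, and which number deserves that name?

A: Start with the convention: unless something else is named, an energy here is an electronic energy at ωB97M-V/def2-TZVP on geometries from B3LYP-D3(BJ)/def2-SVP in the gas phase, and a barrier is counted from the reactant at its lowest located minimum. The calculation finds a 22.0 kcal/mol barrier in electronic energy above the reactant at its lowest located minimum at ωB97M-V/def2-TZVP//B3LYP-D3(BJ)/def2-SVP in the gas phase.

B: And with zero-point energy?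

A: The step then shows a 21.5 kcal/mol barrier in electronic energy with zero-point energy above the reactant at its lowest located minimum at ωB97M-V/def2-TZVP//B3LYP-D3(BJ)/def2-SVP in the gas phase.

B: Enthalpy next?

A: The enthalpy of activation is the enthalpy of the transition state minus that of the reactant. For this step the value is a 21.0 kcal/mol barrier in enthalpy above the reactant at its lowest located minimum at ωB97M-V/def2-TZVP//B3LYP-D3(BJ)/def2-SVP in the gas phase.

B: Now free energy.

A: The saddle point stands at a 22.0 kcal/mol barrier in free energy (harmonic, 1 atm) above the reactant at its lowest located minimum at ωB97M-V/def2-TZVP//B3LYP-D3(BJ)/def2-SVP in the gas phase.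

B: What happens when the low modes are treated another way?

A: The same saddle point then stands at a 21.8 kcal/mol barrier in free energy (low modes after Grimme, 1 atm) above the reactant at its lowest located minimum at ωB97M-V/def2-TZVP//B3LYP-D3(BJ)/def2-SVP in the gas phase.

B: And with the other standard state?

A: We get a 22.0 kcal/mol barrier in free energy (harmonic, 1 M) above the reactant at its lowest located minimum at ωB97M-V/def2-TZVP//B3LYP-D3(BJ)/def2-SVP in the gas phase, and beside it a 21.8 kcal/mol barrier in free energy (low modes after Grimme, 1 M) above the reactant at its lowest located minimum at ωB97M-V/def2-TZVP//B3LYP-D3(BJ)/def2-SVP in the gas phase.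

B: Is there another place to start the count?

A: Yes, the step also has a 20.1 kcal/mol barrier in electronic energy above the minimum at the reactant end of the path at ωB97M-V/def2-TZVP//B3LYP-D3(BJ)/def2-SVP in the gas phase.

B: Where does the step lead?

A: The step has a reaction energy of -5.4 kcal/mol in electronic energy between the minima at the two ends of the path at ωB97M-V/def2-TZVP//B3LYP-D3(BJ)/def2-SVP in the gas phase. It also has a reaction energy of 0.7 kcal/mol in electronic energy between the minima at the two ends of the path at B3LYP-D3(BJ)/def2-SVP in the gas phase.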